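`[BH3-:8][NH3+:1].c1coc(C[CH:2]=[O:4])c1`

H1-O4 and H8-C2 have to be made, and H1-N1 and B8-H8 have to be broken, in `[BH3-:8][NH3+:1].c1coc(C[CH:2]=[O:4])c1>>[BH2:8][NH2:1].c1coc(C[CH2:2][OH:4])c1`. Two molecules stand on the left. One is ammonia borane, `[BH3-:8][NH3+:1]`, with B8 joined to N1, three hydrogens on boron and three on nitrogen. The other is an aldehyde, `[O:4]=[CH:2]Cc1ccco1`, with C2 as its carbonyl carbon and O4 as its carbonyl oxygen. A methylene group links C2 to a furan ring. That ring has five atoms, four carbons and one oxygen, and it is drawn the same on both sides of the arrow. To a synthetic chemist this is a plain aldehyde reduction, and the right side says what comes out: the primary alcohol `[OH:4][CH2:2]Cc1ccco1` and the boron compound `[BH2:8][NH2:1]`, with two hydrogens left on boron and two on nitrogen. Count the hydrogens and the bookkeeping is short. Ammonia borane gives up two of its six, one from each end. H8 comes off B8 and ends up on C2. H1 comes off N1 and ends up on O4. C2-O4 drops to a single bond. As drawn, B8 bears a formal minus charge and N1 a formal plus charge on the left, and both are neutral on the right, still joined to each other. So what does it cost to get across the saddle point at which H1 and H8 change partners?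

Each number in a solvent rests on single points at the gas-phase geometries, in electronic energy at B3LYP-D3(BJ)/def2-SVP, and is set against the gas phase; the barrier is counted from the complex of the two partners; up to 0.5 kcal/mol counts as about the same. For this transfer of H1 and H8, the calculation gives a barrier of 8.1 kcal/mol in the gas phase. C2 carries one hydrogen of its own in the aldehyde as drawn, and H8 makes two in the alcohol. Acetonitrile raises the barrier by 4.7 kcal/mol in the conductor-like model and raises it by 6.3 kcal/mol in SMD. O4 ends as the oxygen of the hydroxyl group, carrying the former H1. Toluene raises the barrier by 2.6 kcal/mol in the conductor-like model and raises it by 2.9 kcal/mol in SMD. Acetonitrile leaves the barrier 2.1 kcal/mol above where toluene leaves it, both in the conductor-like model. By charge is meant the IAO charge. The named atoms are B8 and N1 of ammonia borane, H8 on B8, H1 on N1, and C2 and O4 of the aldehyde group; at them H1-N1 and B8-H8 break, H1-O4 and H8-C2 form, and C2-O4 drops to a single bond. Signs aside, the named atoms bear about as much charge at the transition state as at the reactant end of the path. In every 100 steps computed alike whose named atoms bear about as much charge, signs aside, at the transition state, acetonitrile in the conductor-like model lowers the barrier in 47, raises it in 18 and leaves it about the same in 35: this step belongs to the 18 with the higher barrier; in SMD acetonitrile raises this step's barrier.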